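Two bonds have to be made in `CO[c:3]1c(=O)o[cH:7][cH:4][cH:8]1.c1csc([C:6]#[CH:1])c1>>CO[C@@:3]12C(=O)O[C@@H:7]([CH:4]=[CH:8]1)[CH:1]=[C:6]2c1cccs1`: C3-C6 and C7-C1. Nothing has to be broken outright. Take a pencil and mark those four atoms on the drawing.

Start with the six-membered ring of `CO[c:3]1[cH:8][cH:4][cH:7]oc1=O`. C3 carries the methoxy group and is bonded to the ring carbonyl carbon, while C7 is bonded to the ring oxygen. C8 and C4 complete the ring between them, with C8 on C3 and C4 on C7. Now the other partner, `[CH:1]#[C:6]c1cccs1`. There C6 carries the thiophene ring and C1 is the terminal carbon with its hydrogen. So C3 meets C6 and C7 meets C1. In the product, `CO[C@@:3]12[CH:8]=[CH:4][C@@H:7]([CH:1]=[C:6]1c1cccs1)OC2=O`, C3 and C7 are linked three ways: through C8 and C4, through C6 and C1, and through the carbonyl carbon and the ring oxygen.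

Now read the remaining bond changes off the drawing. C8-C4 rises to a double bond, while C3-C8 and C4-C7 drop to a single bond. C6-C1 is drawn triple on the left and double on the right.

As drawn, from left to right, this step is a Diels-Alder reaction of a 2-pyrone with an alkyne.

From here on you need the calculation. What follows is electronic energy at B3LYP-D3(BJ)/def2-SVP in the gas phase wherever nothing else is named, with each barrier counted from the complex of the two partners. Bond orders are Wiberg bond orders in the IAO basis and charges are IAO charges.

Look at the distances C3-C6 and C7-C1: at 1% of the stretch of the path in which the bonds change the electronic energy at B3LYP-D3(BJ)/def2-SVP in the gas phase is 11.3 kcal/mol above the complex of the two partners, with C3-C6 at 2.88 Å (bond order 0.03), C7-C1 at 2.45 Å (0.08).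

Where does the transition state lie? The transition state lies at 28% of the stretch of the path in which the bonds change. That saddle point carries a barrier of 21.8 kcal/mol in electronic energy above the complex of the two partners at B3LYP-D3(BJ)/def2-SVP in the gas phase, and beside it stands a barrier of 27.6 kcal/mol in electronic energy above the complex of the two partners at ωB97M-V/def2-TZVP//B3LYP-D3(BJ)/def2-SVP in the gas phase.

How far have the bond changes come at that point? Judged by how far the bond changes have come at the transition state, 32% on average (under 40% early, over 60% late), the transition state is early; the per cent of the stretch says where it lies on the way, which is another measure. Which of the two new bonds has come further there? At the transition state, C7-C1 is further along than C3-C6.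

And do the two new bonds change together or one after the other? Along the path C7-C1 changes before C3-C6. Put a figure on each of them: C7-C1 reaches half of its change at 29% of the stretch of the path in which the bonds change, and C3-C6 reaches half of its change at 67% of that stretch. The path has a single stage.

Now keep your eye on C3 and C6: at 75% of the stretch of the path in which the bonds change the electronic energy at B3LYP-D3(BJ)/def2-SVP in the gas phase is 4.5 kcal/mol above the complex of the two partners, with C3-C6 at 2.04 Å (bond order 0.57), C7-C1 at 1.55 Å (0.94).

Note that the point at 75% of that stretch is not the path's end: its energy stands 26.6 kcal/mol above the minimum at the product end of the path. Across the whole path the calculation gives a reaction energy of -22.1 kcal/mol in electronic energy between the minima at the two ends of the path at B3LYP-D3(BJ)/def2-SVP in the gas phase.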